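What has to be made and broken when these two molecules react, `[CH:7]#[N+:9][CH2-:6].CN(C)/[CH:8]=[CH:1]/C#N>>CN(C)[C@H:8]1[CH2:6][N:9]=[CH:7][C@@H:1]1C#N`?

The step drawn here, read from left to right, is a 1,3-dipolar cycloaddition of a nitrile ylide to an alkene.

Two bonds have to be made, C7-C1 and C6-C8, and no bond breaks outright. C1-C8 drops to a single bond. Now take each molecule as drawn. The ylide is a chain of three heavy atoms: C7, N9 and C6. C7 bears one hydrogen and is triply bonded to N9. N9 carries the formal positive charge. C6 is a methylene end with the formal negative charge, singly bonded to N9. The two ends of this chain are the atoms that take up the new bonds.

The alkene has C8 and C1 as its doubly bonded carbons, each with one hydrogen. C8 also bears the dimethylamino group, and C1 bears the cyano group. These two groups are drawn trans across the double bond. Note the pairing: the methylene end C6 meets the carbon with the dimethylamino group, and C7 meets the carbon with the cyano group. The dimethylamino group and the cyano group appear unchanged on the product side.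

The product is a neutral five-membered ring of C8, C6, N9, C7 and C1, closed by the new bonds C7-C1 and C6-C8. N9 now has a double bond to C7 in place of its triple bond and carries no formal charge. C6 is a methylene between N9 and C8, and C8 and C1 keep their groups as two drawn stereocentres.

In this class two molecules meet at the saddle point; level, geometries and harmonic frequencies: B3LYP-D3(BJ)/def2-SVP, gas phase; both barriers count from the separated molecules.

Zero-point energy is what a molecule's vibrations keep at absolute zero; a barrier takes in its change from starting point to saddle point.

In electronic energy 9.9 kcal/mol, with zero-point energy 11.0 kcal/mol: this reaction's correction comes to +1.1 kcal/mol.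

104 reactions of the class are counted: their median correction is +1.4 kcal/mol, and four of five run from +1.0 kcal/mol to +1.6 kcal/mol.

A margin of 0.4 kcal/mol around the electronic barrier plus 1.4 kcal/mol took in at least four in five of these reactions: keep it for a further reaction.

For this reaction the sum is 11.3 kcal/mol, the computed barrier 11.0 kcal/mol: a gap of 0.3 kcal/mol, inside the margin.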